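Look at the groups around the reacting atoms in `CO[C:1](=[O:9])[CH-:7][N+:8]#[C:5]c1ccncc1>>CO[c:1]1[o:9][c:5](-c2ccncc2)[n:8][cH:7]1`: an ester group at one end of the chain, a pyridine ring at the other. As drawn, from left to right, this step is a ring closure of a C-acyl nitrile ylide to an oxazole. What do you have on the left? An open chain with two formal charges: C7 carries the negative charge and one hydrogen, and N8, joined to C7, carries the positive charge. N8 is triple-bonded to C5, and C5 holds the pyridine ring through the ring carbon opposite the pyridine nitrogen. On the other side of C7 stands C1, the ester carbon, with its methoxy group and its carbonyl oxygen O9. Which bond must form? C5-O9, between the carbonyl oxygen and the end carbon of the triple bond. In the same step, C1-O9 drops to a single bond, C7-C1 rises to a double bond, and C5-N8 goes from triple to double. What is new on the right? The product holds a five-membered ring. C5 now bears O9 beside its pyridine ring, and O9 links it to C1, which keeps its methoxy group. Geometries from B3LYP-D3(BJ)/def2-SVP; on them electronic energies in the gas phase, barriers from the reactant at its lowest located minimum. 5.8 kcal/mol at B3LYP-D3(BJ)/def2-SVP, 5.4 kcal/mol at ωB97M-V/def2-TZVP: this step's barrier moves by -0.4 kcal/mol between the two. Computed alike, 53 steps of its class show a median move of -1.0 kcal/mol; eight of ten are found in the span from -2.0 kcal/mol to -0.1 kcal/mol: this step lies inside that span. The ωB97M-V/def2-TZVP barrier of a next step computed alike is estimated from its B3LYP-D3(BJ)/def2-SVP barrier by adding the class's median, and 1.0 kcal/mol is the allowance: in eight of ten cases or more a counted step stayed within the allowance. Left as it stands, this step's 5.8 kcal/mol at B3LYP-D3(BJ)/def2-SVP lies 0.4 kcal/mol from its barrier at ωB97M-V/def2-TZVP; the class's median added gives a sum of 4.8 kcal/mol, 0.6 kcal/mol away: within the allowance; on this step the median added makes the miss larger, not smaller. None of the 53 steps counted is this step.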